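`[Pd+:3](<-[P:5](C)(C(C)(C)C)C(C)(C)C)([c:4]1n(ncc1C(Nc1ccc2ccccc2n1)=O)-c1ccccc1)<-[OH:2][B-:6](O)(O)[c:1]1sccc1`

The thienyl ring sits on B6 and the pyrazolyl ring on Pd3, which also holds the hydroxyl oxygen O2 of the boronate. `[Pd+:3](<-[P:5](C)(C(C)(C)C)C(C)(C)C)([c:4]1n(ncc1C(Nc1ccc2ccccc2n1)=O)-c1ccccc1)<-[OH:2][B-:6](O)(O)[c:1]1sccc1>>[Pd:3]([c:1]1sccc1)(<-[OH:2][B:6](O)O)(<-[P:5](C(C)(C)C)(C)C(C)(C)C)[c:4]1c(cnn1-c1ccccc1)C(=O)Nc1nc2ccccc2cc1` What happens here is the transmetalation of an aryl boronate to palladium. Pd3-C1 forms and C1-B6 breaks. Both energies and geometries were produced by OrbMol v2, which is a neural network potential. The phosphine is di-tert-butylmethylphosphine, bound through P5. At the start C1 is bound to B6 and already reaches the fourth site on Pd3. Hydroxyl groups fill the other sites on boron, and the pyrazolyl ring carries a phenyl group on nitrogen and an amide leading to a quinoline. In the end drawing both aryl groups sit on Pd3, and boric acid hangs from it through O2.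

The forecaster read the start as a tight ion pair, positive palladium against negative boron, held together by O2 and by the contact from C1 to Pd3. The electron-rich thienyl ring, pushed towards the metal by the tetrahedral boronate, looked to the forecaster ready to slide from boron to palladium through the ring of Pd3, O2, B6 and C1 with little reorganisation. The forecaster took the phosphine to stay in place, favouring a low-coordinate metal, and judged that the strong pull of the pyrazolyl carbon C4 across the metal left the O2-Pd3 bond weak, ready to stretch as boron turned neutral. The forecaster reckoned that ring tension and the lost carbon-boron bond were offset by a strongly electrophilic metal, which pointed to a small barrier. At the transition state the forecaster pictured C1 almost bonded to palladium and the C1-B6 bond only moderately stretched. The forecaster called the step clearly downhill, with charge separation gone and a strong palladium-carbon bond made, though the neutral boric acid left weakly held through O2 limited the gain.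

Now the calculation, starting with the ring of Pd3, O2, B6 and C1. The potential was fitted to ωB97M-V with def2-TZVPD. Pd3-C1 moves from 2.33 Å through 2.15 Å in the transition state to 2.05 Å. For the forming bond at the transition state the guess stood at 2.22 Å, 0.07 Å too long. C1-B6 passes from 1.67 Å in the form it leaves to 2.01 Å in the transition structure. For the breaking bond at the transition state the forecast stood at 1.85 Å, 0.16 Å too short. Around Pd3, C1 faces P5 and O2 faces C4 at the saddle. At the saddle point the angle P5-Pd3-C1 is 179°, in the form it reaches 178°. Pd3-P5 is 2.34 Å in the transition state, against 2.29 Å in the form it leaves and 2.39 Å in the form it reaches. The sum of the three oxygen-boron-oxygen angles at B6 reads 343° at the transition state, against 330° in the form it leaves and 360° in the form it reaches. B6-O2 is 1.54 Å in the form it leaves, 1.47 Å at the transition state and 1.40 Å in the form it reaches.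

The energies come next. Barriers count from the starting form, as gas-phase electronic energy. The path climbs to a saddle point 6.2 kcal/mol above the start. The path began from one starting conformer. For the barrier the guess was 10.0 kcal/mol, 3.8 kcal/mol too high. The step ends 4.0 kcal/mol below its start, which leaves 10.2 kcal/mol for the reverse step. The guess for end minus start, -14.0 kcal/mol, came out 10.0 kcal/mol too low. No further arrangement of the groups round palladium was computed.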